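I start with what is drawn. One reactant is hydroxide, `[OH-:9]`, a bare anion on O9. The other is `COC[C@H]1[CH2:5][O:7]1`, an epoxide, a ring of three atoms. C5 is the methylene carbon of that ring. Its neighbours are the ring oxygen O7 and the stereocentre. The stereocentre bears the methoxymethyl arm. C5 itself bears only hydrogens.

Now the bonds. O9-C5 forms. C5-O7 breaks. The ring opens, and the negative charge ends on O7 in `COC[C@@H]([CH2:5][OH:9])[O-:7]`. One anion goes in, one anion comes out. Two molecules become one.

How high is the saddle point? And how far does the answer depend on the kind of energy I quote? I fix the convention before I take any number: barriers are counted from the separated molecules; the geometries were optimised in that medium too; unless something else is named they are given in electronic energy, in a conductor-like polarizable continuum model of methanol, at ωB97M-V/def2-TZVP//B3LYP-D3(BJ)/ma-def2-SVP (with p functions on hydrogen).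

For the bare climb the calculation gives a barrier in electronic energy above the separated molecules at ωB97M-V/def2-TZVP//B3LYP-D3(BJ)/ma-def2-SVP (with p functions on hydrogen) in a conductor-like polarizable continuum model of methanol that comes to 11.2 kcal/mol. That is my reference.

Next I let the nuclei vibrate. Here going from electronic energy to electronic energy with zero-point energy at B3LYP-D3(BJ)/ma-def2-SVP (with p functions on hydrogen) in a conductor-like polarizable continuum model of methanol moves the barrier, counted from the separated molecules, by 0.4 kcal/mol, which counts as about the same. I move on.

Thermal terms come next, and going from electronic energy to enthalpy at B3LYP-D3(BJ)/ma-def2-SVP (with p functions on hydrogen) in a conductor-like polarizable continuum model of methanol moves the barrier, counted from the separated molecules, by 0.1 kcal/mol, which counts as about the same. In that kind the step has a barrier in enthalpy above the separated molecules at ωB97M-V/def2-TZVP//B3LYP-D3(BJ)/ma-def2-SVP (with p functions on hydrogen) in a conductor-like polarizable continuum model of methanol that comes to 11.1 kcal/mol.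

I take the next kind in the row. At this point going from electronic energy to free energy (harmonic, 1 atm) at B3LYP-D3(BJ)/ma-def2-SVP (with p functions on hydrogen) in a conductor-like polarizable continuum model of methanol raises the barrier, counted from the separated molecules, by 8.2 kcal/mol. The saddle point then stands at a barrier in free energy (harmonic, 1 atm) above the separated molecules at ωB97M-V/def2-TZVP//B3LYP-D3(BJ)/ma-def2-SVP (with p functions on hydrogen) in a conductor-like polarizable continuum model of methanol that comes to 19.3 kcal/mol.

What about the soft vibrations? In the treatment after Grimme, the entropy of each vibration is placed between that of a harmonic oscillator and that of a free rotor, closer to the rotor the softer the vibration is, while zero-point energy and enthalpy stay harmonic. With it, the computed value is a barrier in free energy (low modes after Grimme, 1 atm) above the separated molecules at ωB97M-V/def2-TZVP//B3LYP-D3(BJ)/ma-def2-SVP (with p functions on hydrogen) in a conductor-like polarizable continuum model of methanol that comes to 19.7 kcal/mol.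

One choice remains, the standard state. I keep the harmonic treatment and change only that. Then going from electronic energy to free energy (harmonic, 1 M) at B3LYP-D3(BJ)/ma-def2-SVP (with p functions on hydrogen) in a conductor-like polarizable continuum model of methanol raises the barrier, counted from the separated molecules, by 6.3 kcal/mol. With the rotor-like treatment at the same standard state I find a barrier in free energy (low modes after Grimme, 1 M) above the separated molecules at ωB97M-V/def2-TZVP//B3LYP-D3(BJ)/ma-def2-SVP (with p functions on hydrogen) in a conductor-like polarizable continuum model of methanol that comes to 17.8 kcal/mol. For the harmonic treatment the attack of O9 on C5 has a barrier in free energy (harmonic, 1 M) above the separated molecules at ωB97M-V/def2-TZVP//B3LYP-D3(BJ)/ma-def2-SVP (with p functions on hydrogen) in a conductor-like polarizable continuum model of methanol that comes to 17.4 kcal/mol.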